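I begin at the reactant end, with every bond still as drawn. The reaction is `C[C:2](=[O:6])[CH2:5][B:7]1OCCCO1>>C[C:2]([O:6][B:7]1OCCCO1)=[CH2:5]`. As drawn, from left to right, this step is a 1,3-shift of boron from carbon to oxygen in an alpha-boryl ketone.

I take the left side. C2 is a carbonyl carbon. It is double-bonded to O6, and it carries a methyl group and C5. C5 is a methylene carbon joined to B7. B7 holds two ring oxygens as well, so it is bound to three atoms.

Now the right side. B7 is joined to O6. O6 has two single bonds, one to C2 and one to B7. C5 is a methylene end, double-bonded to C2. B7 is again bound to three atoms, the same two ring oxygens and one other. That other atom has changed from carbon to oxygen.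

I commit to this reading. B7-O6 forms. B7-C5 breaks. C5-C2 rises to a double bond. C2-O6 drops to a single bond. No hydrogen moves: C5 is a methylene carbon on both sides. The methyl group stays on C2, and the ring stays on B7. C5, C2 and O6 form a chain of three atoms on both sides, and B7 moves from one end of that chain to the other.

I fix my terms now. Here the level is B3LYP-D3(BJ)/def2-SVP in the gas phase, energies are told in electronic energy and a barrier is measured from the minimum at the reactant end of the path, save where something else is named. Bond orders are Wiberg bond orders in the IAO basis.

I follow the path from here. Where does the transition state lie? The transition state is reached at 52% of the stretch of the path in which the bonds change. What do B7-O6 and B7-C5 look like there? At 52% of the stretch of the path in which the bonds change, the electronic energy at B3LYP-D3(BJ)/def2-SVP in the gas phase is 27.2 kcal/mol above the minimum at the reactant end of the path, with B7-O6 at 1.58 Å (bond order 0.65), B7-C5 at 1.82 Å (0.59).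

How high is the climb? The calculation gives a 27.2 kcal/mol barrier at B3LYP-D3(BJ)/def2-SVP in the gas phase, in electronic energy, above the minimum at the reactant end of the path. Beside it stands a 25.7 kcal/mol barrier at ωB97M-V/def2-TZVP//B3LYP-D3(BJ)/def2-SVP in the gas phase, in electronic energy, above the minimum at the reactant end of the path.

What kind of transition state is this? Judged by how far the bond changes have come at the transition state, 49% on average (under 40% early, over 60% late), the transition state is central; the per cent of the stretch says where it lies on the way, which is another measure. The path has a single stage.

I go on along the path and keep my eyes on B7. What do B7-O6 and B7-C5 look like further on? At 99% of the stretch of the path in which the bonds change, the electronic energy at B3LYP-D3(BJ)/def2-SVP in the gas phase is 5.5 kcal/mol below the minimum at the reactant end of the path, with B7-O6 at 1.39 Å (bond order 0.97), B7-C5 at 2.69 Å (0.02). At 99% of that stretch the path is not yet at its end: the energy there lies 5.5 kcal/mol above the minimum at the product end of the path. The step comes out with a reaction energy of -11.0 kcal/mol at B3LYP-D3(BJ)/def2-SVP in the gas phase, in electronic energy, between the minima at the two ends of the path.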